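`C[Si](C)(C)C[C@:3]1(C)[CH:9]=[CH:1][O:4]1`

I start with the left-hand structure. It holds a four-membered ring. The ring atoms are C3, C9, C1 and O4. C3 is the ring carbon bonded to O4, and it carries a methyl group and a trimethylsilylmethyl group. C9 and C1 each bear one hydrogen and share the ring double bond. O4 links C1 to C3. Now I write the step down: `C[Si](C)(C)C[C@:3]1(C)[CH:9]=[CH:1][O:4]1>>C[Si](C)(C)C/[C:3](C)=[CH:9]/[CH:1]=[O:4]`. The step drawn here, read from left to right, is a four-electron ring opening of a 2H-oxete.

I read the changes off the two sides. O4-C3 breaks, so the ring opens. C9-C3 rises to a double bond. O4-C1 rises to a double bond. C1-C9 drops to a single bond. The right-hand side is an open chain with a carbonyl group at C1.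

Now I set my questions. How high is the climb to the saddle point? From which point do I count it? How far does the number move when I keep the geometries and change the method? What does a continuum solvent do to it? And where does the step end in energy?

I need the convention before any number. The level is ωB97M-V/def2-TZVP//B3LYP-D3(BJ)/def2-SVP in the gas phase and the energies are given in electronic energy, unless something else is named; a barrier is counted from the reactant at its lowest located minimum. I take the climb itself now. The calculation gives a barrier of 18.2 kcal/mol in electronic energy above the reactant at its lowest located minimum at ωB97M-V/def2-TZVP//B3LYP-D3(BJ)/def2-SVP in the gas phase.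

Next I ask about the zero. One molecule goes in, so the count starts from that molecule. The minimum at the reactant end of the path is a starting point of its own. That point carries a barrier of 18.2 kcal/mol in electronic energy above the minimum at the reactant end of the path at ωB97M-V/def2-TZVP//B3LYP-D3(BJ)/def2-SVP in the gas phase.

Now I hold the geometries still and change the method. The barrier in electronic energy above the reactant at its lowest located minimum in the gas phase, always with the saddle point and the minima on both sides as optimised at B3LYP-D3(BJ)/def2-SVP, comes to 14.8 kcal/mol at B3LYP-D3(BJ)/def2-SVP, 20.2 kcal/mol at M06-2X/def2-TZVP, 17.8 kcal/mol at ωB97X-D/6-311+G(d,p) and 18.2 kcal/mol at ωB97M-V/def2-TZVP. I take the method of the geometries as my reference. Set against B3LYP-D3(BJ)/def2-SVP, M06-2X/def2-TZVP//B3LYP-D3(BJ)/def2-SVP raises the barrier, counted from the reactant at its lowest located minimum, by 5.4 kcal/mol, both in electronic energy in the gas phase. Set against B3LYP-D3(BJ)/def2-SVP, ωB97X-D/6-311+G(d,p)//B3LYP-D3(BJ)/def2-SVP raises the barrier, counted from the reactant at its lowest located minimum, by 3.1 kcal/mol, both in electronic energy in the gas phase.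

Solvent comes last, with two continuum models for each of two solvents. Going from the gas phase to a conductor-like polarizable continuum model of acetonitrile at B3LYP-D3(BJ)/def2-SVP, in electronic energy, lowers the barrier, counted from the reactant at its lowest located minimum, by 1.9 kcal/mol. Going from the gas phase to the SMD (solvation model based on density) continuum model of acetonitrile at B3LYP-D3(BJ)/def2-SVP, in electronic energy, lowers the barrier, counted from the reactant at its lowest located minimum, by 1.8 kcal/mol. I switch to the other solvent. Going from the gas phase to a conductor-like polarizable continuum model of toluene at B3LYP-D3(BJ)/def2-SVP, in electronic energy, moves the barrier, counted from the reactant at its lowest located minimum, by 1.0 kcal/mol, which counts as about the same. Going from the gas phase to the SMD (solvation model based on density) continuum model of toluene at B3LYP-D3(BJ)/def2-SVP, in electronic energy, moves the barrier, counted from the reactant at its lowest located minimum, by 0.8 kcal/mol, which counts as about the same.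

I finish with where the step leads. The step has a -24.5 kcal/mol reaction energy in electronic energy between the minima at the two ends of the path at ωB97M-V/def2-TZVP//B3LYP-D3(BJ)/def2-SVP in the gas phase. It also has a -29.7 kcal/mol reaction energy in electronic energy between the minima at the two ends of the path at B3LYP-D3(BJ)/def2-SVP in the gas phase.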